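We begin at the reactant end of the path, with the whole step written across the board: `[CH:9]#[N+:5][S-:6].c1ccc([C:2]2=[CH:7]CCC2)nc1>>c1ccc([C@:2]23CCC[C@H:7]2[S:6][N:5]=[CH:9]3)nc1`.

The step drawn here, read from left to right, is a 1,3-dipolar cycloaddition of a nitrile sulfide to an alkene.

We read the left side atom by atom, and we keep the labels in view as we go. In the nitrile sulfide, C9 carries one hydrogen and a triple bond to N5. N5 bears the formal positive charge and is joined to S6, which bears the formal negative charge. In the other molecule, C2 and C7 share a double bond. C2 carries the pyridine ring, and C7 carries one hydrogen. That double bond belongs to a five-membered carbon ring, and the remaining three ring atoms are methylene groups.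

Now the right side. C9 is bonded to C2, and S6 is bonded to C7. The new ring runs through C2, C9, N5, S6 and C7. The product as drawn has two five-membered rings sharing one bond. C2 has four carbon neighbours and no hydrogen. The hydrogen on C9 stays, the hydrogen on C7 stays, and N5 stays joined to S6. On the pyridine ring nothing is redrawn.

Two bonds form, C9-C2 and S6-C7. C2-C7 drops to a single bond. C9-N5 is drawn triple on the left and double on the right. Our attention goes to the two new bonds.

Unless something else is named, an energy here is an electronic energy at B3LYP-D3(BJ)/def2-SVP in the gas phase, and a barrier is counted from the complex of the two partners. The bond orders are of Wiberg's kind, in the IAO basis. Along the path the bonds change in one stage.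

Along the path, we read the distances C9-C2 and S6-C7. 25% into the stretch of the path in which the bonds change, the electronic energy at B3LYP-D3(BJ)/def2-SVP in the gas phase stands at 12.6 kcal/mol above the complex of the two partners; C9-C2 is 2.30 Å long (bond order 0.20), S6-C7 is 2.81 Å long (0.20).

Where does the transition state lie? The transition state comes at 31% of the stretch of the path in which the bonds change. Judged by how far the bond changes have come, the transition state is early.

How high does the transition state stand? The calculation gives a barrier of 13.0 kcal/mol in electronic energy above the complex of the two partners at B3LYP-D3(BJ)/def2-SVP in the gas phase. Beside it stands a barrier of 14.9 kcal/mol in electronic energy above the complex of the two partners at ωB97M-V/def2-TZVP//B3LYP-D3(BJ)/def2-SVP in the gas phase.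

How do C9-C2 and S6-C7 stand next along the path? 48% into the stretch of the path in which the bonds change, the electronic energy at B3LYP-D3(BJ)/def2-SVP in the gas phase stands at 8.9 kcal/mol above the complex of the two partners; C9-C2 is 1.96 Å long (bond order 0.54), S6-C7 is 2.64 Å long (0.48).

At 48% of that stretch the path is not yet at its end: the energy there lies 43.0 kcal/mol above the minimum at the product end of the path. For the step as drawn we have a -34.1 kcal/mol reaction energy in electronic energy between the minima at the two ends of the path at B3LYP-D3(BJ)/def2-SVP in the gas phase. With the geometries unchanged, a better level, ωB97M-V/def2-TZVP, gives this step a reaction energy of -44.1 kcal/mol.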